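`C=CC[N:5]=[N+:8]=[N-:3].Fc1cccc([C:2]#[CH:4])c1`

Notes to self on this azide and this alkyne. On the azide side, N5 carries the allyl group, with its terminal carbon-carbon double bond, and the chain runs N5, N8, N3, with N8 formally positive and N3 formally negative and bearing nothing else. On the alkyne side, C2 carries the aryl ring, a benzene ring with a fluorine meta to the alkyne, and C4 is the terminal carbon with its one hydrogen. So each partner has one substituted reacting atom, N5 and C2, and one bare end, N3 and C4.

The step as drawn: `C=CC[N:5]=[N+:8]=[N-:3].Fc1cccc([C:2]#[CH:4])c1>>C=CC[n:5]1[n:8][n:3][cH:4][c:2]1-c1cccc(F)c1`

Reading the right-hand side, N5 is now bonded to C2 and N3 to C4, which puts the allyl-bearing nitrogen right next to the aryl-bearing carbon. Two new bonds form, N5-C2 and N3-C4, and nothing is drawn as breaking. The drawn product has a five-membered ring of three nitrogens and two carbons. The atoms of N5-N8, N8-N3 and C2-C4 stay joined to one another inside that ring, and the hydrogen stays on C4. The allyl double bond and the fluorine are drawn the same on both sides.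

As drawn, from left to right, this step is a 1,3-dipolar cycloaddition of an azide to an alkyne.

Still open: where along the path the energy peaks, how high that peak stands, and how far the new bonds have come there. Conventions for these notes: energies are given in electronic energy at B3LYP-D3(BJ)/def2-SVP in the gas phase, unless something else is named, and a barrier is counted from the complex of the two partners. Also, the bond orders are of Wiberg's kind, in the IAO basis and the charges are IAO charges.

The two gaps to watch are N5-C2 and N3-C4. 24% into the stretch of the path in which the bonds change, the electronic energy at B3LYP-D3(BJ)/def2-SVP in the gas phase stands at 18.6 kcal/mol above the complex of the two partners; N5-C2 is 2.28 Å long (bond order 0.20), N3-C4 is 2.20 Å long (0.25).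

Where does the transition state lie? The transition state is reached at 30% of the stretch of the path in which the bonds change.

How high does the path stand there? The calculation gives a barrier above the complex of the two partners, in electronic energy at B3LYP-D3(BJ)/def2-SVP in the gas phase that comes to 19.0 kcal/mol. Beside it stands a barrier above the complex of the two partners, in electronic energy at ωB97M-V/def2-TZVP//B3LYP-D3(BJ)/def2-SVP in the gas phase that comes to 22.6 kcal/mol.

How far have the two forming bonds come by then, and is that early or late? Early or late is judged here by the bond orders: on average the two forming bonds have come 22% of their way at the transition state (early under 40%, late over 60%), which makes it early; the place on the way, in per cent of the stretch, is a second measure.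

The path has a single stage.

Back to N5-C2 and N3-C4, now on the other side of the saddle point. 98% into the stretch of the path in which the bonds change, the electronic energy at B3LYP-D3(BJ)/def2-SVP in the gas phase stands at 53.7 kcal/mol below the complex of the two partners; N5-C2 is 1.48 Å long (bond order 1.14), N3-C4 is 1.39 Å long (1.29). From the point at 98% of that stretch the energy has 13.3 kcal/mol yet to fall to the minimum at the product end of the path. The calculation puts the whole step at a reaction energy between the minima at the two ends of the path, in electronic energy at B3LYP-D3(BJ)/def2-SVP in the gas phase that comes to -67.0 kcal/mol.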